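At the reactant end of the path two separate molecules lie side by side, and every bond is still as drawn. One partner is `CC(=O)[C:6]#[N+:1][O-:5]`, in which an acetyl group sits on C6, C6 is triply bonded to the positively charged N1, and N1 carries the negatively charged O5. The other is `CC[C:8]#[C:3]C(=O)OC`, an alkyne whose C8 bears an ethyl group and whose C3 bears a methyl ester group. The product, `CC[c:8]1[c:6](C(C)=O)[n:1][o:5][c:3]1C(=O)OC`, is a ring of five atoms as drawn, made up of C8, C6, N1, O5 and C3, with the ethyl, acetyl and ester groups kept on the carbons that held them at the start.

Reading the two sides against each other fixes what has to happen. C6-C8 forms and O5-C3 forms, and these two new bonds join the ends of the three-atom unit to the two alkyne carbons. The triple bonds C6-N1 and C8-C3 of the starting materials are drawn with reduced order in the ring. At the transition state the reacting atoms form a ring of five atoms.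

The drawings leave several matters open. How high is the barrier? Where on the path does the transition state lie? Do the carbon-carbon and the carbon-oxygen bond change together, or one after the other? Each of these is a question about the path itself, and so the discussion walks along it from the reactant side.

Two conventions are needed beforehand. On energies, what follows is electronic energy at B3LYP-D3(BJ)/def2-SVP in the gas phase wherever nothing else is named, with each barrier counted from the complex of the two partners. On the electronic descriptors, bond orders are Wiberg bond orders in the IAO basis and charges are IAO charges.

The place to look at the start of the bond-changing stretch is the pair of gaps between the partners, from C6 to C8 and from O5 to C3. The computed path shows that at 3% of the stretch of the path in which the bonds change the electronic energy at B3LYP-D3(BJ)/def2-SVP in the gas phase is 15.8 kcal/mol above the complex of the two partners, with C6-C8 at 2.49 Å (bond order 0.09), O5-C3 at 2.61 Å (0.05).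

The next thing to locate is the top of the profile. According to the calculation, the transition state comes at 23% of the stretch of the path in which the bonds change. The climb to it comes out as a 19.1 kcal/mol barrier in electronic energy above the complex of the two partners at B3LYP-D3(BJ)/def2-SVP in the gas phase. A single-point evaluation on the same geometries yields a 20.8 kcal/mol barrier in electronic energy above the complex of the two partners at ωB97M-V/def2-TZVP//B3LYP-D3(BJ)/def2-SVP in the gas phase. As to its character, judged by how far the bond changes have come, the transition state is early.

Beyond the top, what remains to be watched is the same pair of contacts on the product side, where the ring is closing. There, at 75% of the stretch of the path in which the bonds change the electronic energy at B3LYP-D3(BJ)/def2-SVP in the gas phase is 20.0 kcal/mol below the complex of the two partners, with C6-C8 at 1.57 Å (bond order 1.01), O5-C3 at 1.84 Å (0.73).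

What remains is the question of sequence between the two new bonds, which the progress of each bond order along the path addresses. In the calculation C6-C8 reaches half of its change at 43% of the stretch of the path in which the bonds change, whereas O5-C3 reaches half of its change at 60% of that stretch. The overall form of the profile is simple: the path runs in one stage. Within that form, along the path O5-C3 lags behind C6-C8.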